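What sits on the reacting atoms? I read that off the drawing. The step as drawn is `[BH3-:7][NH3+:4].Fc1cc(F)cc([CH:1]=[O:8])c1>>[BH2:7][NH2:4].Fc1cc(F)cc([CH2:1][OH:8])c1`.

On the left I have two molecules. In the first, B7 is bonded to N4. B7 carries three hydrogens, and H7 is one of them. N4 carries three hydrogens as well, and H4 is one of them. As drawn, B7 bears a formal negative charge and N4 a formal positive charge. In the second molecule, C1 is the carbon of an aldehyde group. It carries one hydrogen, a double bond to O8 and a bond to a ring. That ring has six carbons. Two fluorine atoms sit on it, both meta to the aldehyde group.

Now I compare the two sides. O8 has no hydrogen on the left and carries the former H4 on the right. So H4-O8 forms and H4-N4 breaks. C1 carries the former H7 on the right. So H7-C1 forms and B7-H7 breaks. C1-O8 drops to a single bond. That makes two bonds forming and two breaking, all four of them bonds to hydrogen. On the right, B7 and N4 are still bonded, each with two hydrogens. The ring and its two fluorines look the same on both sides.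

As drawn, from left to right, this step is a transfer of two hydrogens from an amine borane to a carbonyl group.

Three things are open for me. Where on the path does the transition state lie? How high is the barrier? And do the four bonds change together or one after the other?

I fix my terms now. The level is B3LYP-D3(BJ)/def2-SVP in the gas phase and the energies are given in electronic energy, unless something else is named; a barrier is counted from the complex of the two partners. Bond orders are Wiberg bond orders in the IAO basis and charges are IAO charges.

I will watch the four bonds to hydrogen. I take a point near the start of the stretch. Where do H7 and H4 stand between their old and new partners? At 3% of the stretch of the path in which the bonds change the electronic energy at B3LYP-D3(BJ)/def2-SVP in the gas phase is 6.4 kcal/mol above the complex of the two partners, with H4-O8 at 1.69 Å (bond order 0.10), H7-C1 at 2.01 Å (0.07), H4-N4 at 1.04 Å (0.80), B7-H7 at 1.23 Å (0.89).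

Next I go to the top of the climb. Where is it? The transition state comes at 43% of the stretch of the path in which the bonds change. I place it on the scale of bond change too. Judged by how far the bond changes have come, the transition state is early. Now the height of that top. The climb comes out as a barrier in electronic energy above the complex of the two partners at B3LYP-D3(BJ)/def2-SVP in the gas phase that comes to 12.4 kcal/mol. Beside it stands a barrier in electronic energy above the complex of the two partners at ωB97M-V/def2-TZVP//B3LYP-D3(BJ)/def2-SVP in the gas phase that comes to 15.0 kcal/mol.

That leaves my third question. I stay at the saddle point and take the bonds in pairs. What about the two bonds around H7? At the transition state, B7-H7 and H7-C1 are about equally far along. And the two around H4? At the transition state, H4-O8 and H4-N4 are about equally far along. Now I cross from one hydrogen to the other. At the transition state, B7-H7 is further along than H4-O8, and at the transition state, B7-H7 is further along than H4-N4.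

Then I leave the saddle point and take each bond along the whole stretch. For the two bonds around H7, B7-H7 reaches half of its change at 44% of the stretch of the path in which the bonds change, and H7-C1 reaches half of its change at 45% of that stretch. For the two around H4, H4-O8 reaches half of its change at 49% of that stretch, and H4-N4 reaches half of its change at 49% of that stretch.

One more look at the molecule. What do the four bonds show on the other side of the saddle point? At 50% of the stretch of the path in which the bonds change the electronic energy at B3LYP-D3(BJ)/def2-SVP in the gas phase is 10.2 kcal/mol above the complex of the two partners, with H4-O8 at 1.19 Å (bond order 0.47), H7-C1 at 1.28 Å (0.57), H4-N4 at 1.29 Å (0.42), B7-H7 at 1.46 Å (0.36). The point at 50% of that stretch is not the path's end: its energy stands 23.7 kcal/mol above the minimum at the product end of the path. The computed step carries a reaction energy in electronic energy between the minima at the two ends of the path at B3LYP-D3(BJ)/def2-SVP in the gas phase that comes to -13.5 kcal/mol.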